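Which bonds change in `COC(=O)[N-:3]/[N+:1](C)=[N:2]/C.C[Se][CH:9]=[CH2:5]>>COC(=O)[N:3]1[N:1](C)[N:2](C)[C@@H:9]([Se]C)[CH2:5]1`, and what stands at the reacting atoms? In `C/[N:2]=[N+:1](\C)[N-:3]C(=O)OC` a methoxycarbonyl group sits on N3 and a methyl group sits on each of N1 and N2, and in `[CH2:5]=[CH:9][Se]C` a methylseleno group sits on C9, while C5 is a methylene end. As drawn, from left to right, this step is a 1,3-dipolar cycloaddition of an azimine to an alkene. The three nitrogens form an open chain with N1 in the middle. N3 carries the formal negative charge, N1 carries the formal positive charge, and N1 is drawn double-bonded to N2. C9 bears one hydrogen and is drawn double-bonded to C5. N2-C9 forms, and N3-C5 forms. N2-N1 drops to a single bond, and C9-C5 drops to a single bond. The product `COC(=O)[N:3]1[CH2:5][C@H:9]([Se]C)[N:2](C)[N:1]1C` is a five-membered ring of N3, N1, N2, C9 and C5, and it carries neither formal charge. C9 of the product is a stereocentre, bearing selenium, hydrogen, N2 and C5. As its zero a barrier has the separated molecules; nothing was optimised in a solvent model: the gas-phase geometries are kept, and the energy in such a model is computed on them as they are; the level is B3LYP-D3(BJ)/def2-SVP throughout, and the kind of energy is electronic. This step's barrier is 5.3 kcal/mol in the gas phase and 8.5 kcal/mol in a conductor-like polarizable continuum model of toluene: a change of +3.2 kcal/mol. With 203 steps of this class counted, the shift of the barrier has +2.3 kcal/mol as its median and +1.0 kcal/mol to +3.5 kcal/mol as the span of eight in ten; this step is one of the counted; it lies within that span. Should a further step of the class come up, the class's rule gives that step's barrier in the conductor-like model of toluene as the one in the gas phase plus 2.3 kcal/mol, the margin being 1.3 kcal/mol, the farthest that the span runs from its median; no error of a continuum model is in that margin, only the spread of the shift; with 1.3 kcal/mol of margin on 2.3 kcal/mol, eight cases of ten share the sign of the shift, while its size runs from +1.0 kcal/mol to +3.5 kcal/mol. This step's barrier by the rule is 5.3 kcal/mol plus 2.3 kcal/mol, which is 7.6 kcal/mol; computed in the conductor-like model of toluene, the barrier is 8.5 kcal/mol, so that 0.9 kcal/mol lies between the two, inside the margin; without the 2.3 kcal/mol of the rule the gap is 3.2 kcal/mol. This step's numbers are for its endo transition state. With the geometries unchanged, a better level, ωB97M-V/def2-TZVP, gives this step a gas-phase barrier of 12.9 kcal/mol.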